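Here is the drawn structure: `CC1(C)N=C(N)N=C([NH2:3])N1c1ccc(CC[CH2:5][C:7]([NH:2][c:4]2c(S(=O)(=O)F)ccc[cH:1]2)=[O:8])cc1`. Start at the far end, on the dihydrotriazine ring. It carries a gem-dimethyl carbon and amino groups on its remaining carbons, and H3 sits on the amino group whose carbon neighbours the ring nitrogen bearing the aryl group. From that ring nitrogen, a para-substituted benzene ring leads to a chain of methylene groups, and the chain ends at C5. C5 is bonded to the carbonyl carbon C7, which holds O8 and N2. N2 holds H2 and C4, and C4 belongs to another benzene ring. A sulfonyl fluoride group sits on the ring carbon beside C4, and C1 is the ring carbon on the opposite side of C4. The moving part is C7-N2. No bond forms or breaks: this is a rotation around the carbon-nitrogen bond in an N-aryl amide. On the carbon end of that bond sit O8 and C5, and on the nitrogen end sit H2 and C4. OrbMol v2 (a neural network potential) gave both geometries and energies. The drawing leaves plenty open. Which group faces O8 at each end of the turn? How do the groups on N2 get past it? What happens to the bond at the top, and does N2 stay in the plane of its neighbours? Does the far end of the molecule ever reach the carbonyl? Does the aryl ring on N2 turn as well? And what does the whole motion cost?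

The side of O8 is held by C4 in the first minimum and by H2 in the second minimum. In the first minimum the torsion angle O8-C7-N2-C4 is about 0°, at the transition state -75°, in the second minimum about -165°. At the saddle point the dihedral angle O8-C7-N2-H2 comes to 62°; it is about 165° in the first minimum and about 15° in the second minimum. At the transition state both groups on N2 lean toward O8, one on each face of the carbonyl plane. Just one of the two paths over the top was calculated. Now the bonds around the axis. C7-N2 goes from 1.38 Å through 1.44 Å in the transition state to 1.38 Å. At the transition state the sum of the three bond angles at N2 comes to about 345°; it is 359° in the first minimum and 360° in the second minimum. At the saddle point C7-O8 comes to 1.20 Å; it is 1.21 Å in the first minimum and 1.21 Å in the second minimum. At the saddle point C7-C5 measures 1.51 Å; it is 1.52 Å in the first minimum and 1.52 Å in the second minimum. OrbMol v2 was trained to match ωB97M-V with def2-TZVPD. Now the far end of the chain, and the ring on nitrogen. The contact H3···O8 is 3.8 Å in the first minimum, 2.2 Å in the transition structure and 2.1 Å in the second minimum. A turn about N2-C4 comes with the motion. The departure from flat about N2-C4 reads about 10° in the transition state, against about 10° in the first minimum and about 35° in the second minimum. On to the energies. Barriers start from the starting minimum, as gas-phase electronic energy. The motion costs a barrier of 14.3 kcal/mol. The path was followed from a single initial conformer. The second minimum sits 4.7 kcal/mol above the first. That leaves a return barrier of 9.6 kcal/mol.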